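Look at the two molecules as drawn before you think of any energy. The alkene `[CH2:9]=[CH:1]C` has a methyl group on C1, while C9 is a plain methylene end. The amide `C[CH2:4][N:2](C)[CH:7]=O` carries three things on N2: a methyl group, the formyl carbon C7 with its oxygen, and C4, which bears a methyl group and the hydrogen H4.

What has to happen to reach `C/C=N\C` and `CC(C)C=O`? Read it off the labelled equation, `C[CH:1]=[CH2:9].C[N:2]([CH:7]=O)[CH2:4]C>>C/[N:2]=[CH:4]\C.C[CH:1]([CH:7]=O)[CH3:9]`. The formyl carbon leaves nitrogen, so C7-N2 breaks, and C1-C7 forms. The hydrogen changes its carbon: H4-C4 breaks and C9-H4 forms. What is left of the amide keeps N2 and C4, and C4-N2 rises to a double bond. In the alkene, C1-C9 drops to a single bond.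

How do these atoms meet? At the saddle point the reacting atoms C1, C9, H4, C4, N2 and C7 form a ring of six atoms. That saddle point, and the minima on both sides of it, were optimised at B3LYP-D3(BJ)/def2-SVP; every other level named below is a single point on those structures.

Now the open questions. How high is the barrier at the geometry's own level? What do the other levels give for it? A word on bookkeeping comes before any energy: barriers are counted from the separated molecules; unless something else is named they are given in electronic energy, in the gas phase, at B3LYP-D3(BJ)/def2-SVP.

For the step itself the calculation finds a barrier of 44.3 kcal/mol in electronic energy above the separated molecules at B3LYP-D3(BJ)/def2-SVP in the gas phase, and beside it stands a reaction energy of 12.7 kcal/mol in electronic energy between the separate, relaxed molecules of the two sides at B3LYP-D3(BJ)/def2-SVP in the gas phase.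

What happens when you leave the dispersion term out? You then have a barrier of 52.8 kcal/mol in electronic energy above the separated molecules at B3LYP/def2-SVP//B3LYP-D3(BJ)/def2-SVP in the gas phase. The term has its own entry: at B3LYP-D3(BJ)/def2-SVP, in electronic energy, the D3(BJ) dispersion term lowers the barrier, counted from the separated molecules, by 8.5 kcal/mol. The energy between the two sides is then a reaction energy of 12.7 kcal/mol in electronic energy between the separate, relaxed molecules of the two sides at B3LYP/def2-SVP//B3LYP-D3(BJ)/def2-SVP in the gas phase.

And the third level? Here you find a barrier of 52.3 kcal/mol in electronic energy above the separated molecules at M06-2X/def2-TZVP//B3LYP-D3(BJ)/def2-SVP in the gas phase, with a reaction energy of 11.1 kcal/mol in electronic energy between the separate, relaxed molecules of the two sides at M06-2X/def2-TZVP//B3LYP-D3(BJ)/def2-SVP in the gas phase. As for the shift, going from B3LYP-D3(BJ)/def2-SVP to M06-2X/def2-TZVP//B3LYP-D3(BJ)/def2-SVP, in electronic energy in the gas phase, raises the barrier, counted from the separated molecules, by 8.0 kcal/mol.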